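`COC(OC)[C:3](C)(C)[C:1](=[O:9])[N-:2][Br:4]`

By the time C3 reaches N2, how much of N2-Br4 is left?

The step as drawn is `COC(OC)[C:3](C)(C)[C:1](=[O:9])[N-:2][Br:4]>>COC(OC)[C:3](C)(C)[N:2]=[C:1]=[O:9].[Br-:4]`.

The step drawn here, read from left to right, is a Hofmann rearrangement of an N-haloamide anion to an isocyanate and a halide ion.

What can be read from the drawing? C3 carries two methyl groups and a carbon bearing two methoxy groups, and it is bonded to the carbonyl carbon C1. N2 bears the formal negative charge and the bromine. Three bonds form or break as drawn: C3-N2 forms, and C3-C1 and N2-Br4 break. C1-N2 rises to a double bond in the same step.

Do these changes come as one event, or does an intermediate stand between them? Along the path the bonds change in one stage.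

What, then, does the saddle point look like? The optimised structure has lengths of 2.21 Å for C3-N2 and 1.87 Å for C3-C1 and 2.51 Å for N2-Br4 at the transition state. The two breaking bonds start from C3-C1 measuring 1.58 Å at the reactant end of the path and N2-Br4 measuring 1.95 Å.

A length alone leaves open how far each bond has come, and a common scale is needed. Charges are IAO charges and bond orders are Wiberg bond orders in the IAO basis, at B3LYP-D3(BJ)/ma-def2-SVP (with p functions on hydrogen). On that scale, C3-N2 stands at 22% of its change in bond order at the transition state, C3-C1 stands at 47% of its change in bond order and N2-Br4 stands at 62% of its change in bond order. On average the three forming and breaking bonds stand at 43% of their change in bond order, and the saddle point is central.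

And the sequence along the path? Along the path C3-N2 lags behind N2-Br4, and along the path C3-N2 lags behind C3-C1.

Has the bromine taken up charge by this point? The calculation has Br4 with a charge of -0.10 e at the reactant end of the path and Br4 with a charge of -0.67 e at the transition state. Its neighbour shows N2 with a charge of -0.58 e at the reactant end of the path and N2 with a charge of -0.37 e at the transition state.

What remains to be known is the cost of reaching this structure. The level is ωB97M-V/def2-TZVP//B3LYP-D3(BJ)/ma-def2-SVP (with p functions on hydrogen) in a conductor-like polarizable continuum model of water, the energies are given in electronic energy and a barrier is counted from the minimum at the reactant end of the path, unless something else is named; the geometries were optimised in that medium too. The climb comes out as a barrier of 20.7 kcal/mol above the minimum at the reactant end of the path, in electronic energy at ωB97M-V/def2-TZVP//B3LYP-D3(BJ)/ma-def2-SVP (with p functions on hydrogen) in a conductor-like polarizable continuum model of water.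

Where does the step end? The path closes with a reaction energy of -45.5 kcal/mol between the minima at the two ends of the path, in electronic energy at ωB97M-V/def2-TZVP//B3LYP-D3(BJ)/ma-def2-SVP (with p functions on hydrogen) in a conductor-like polarizable continuum model of water.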